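The bonds to be made and broken are read from the labelled reaction, `C[C:1](=[CH2:4])[CH2:3][O:5][C:9](C(F)(F)F)=[NH:6]>>C[C:1]([CH2:4][NH:6][C:9](C(F)(F)F)=[O:5])=[CH2:3]`: N6-C4 forms and O5-C3 breaks. As drawn, from left to right, this step is a [3,3]-sigmatropic rearrangement of an allylic imidate to an amide (the Overman type).

The reactant, `[CH2:4]=[C:1](C)[CH2:3][O:5][C:9](=[NH:6])C(F)(F)F`, is an open chain with no ring as drawn. Its allyl part runs from C4, a terminal methylene carbon, through a double bond to C1, which bears a methyl group, and on by a single bond to C3, a methylene carbon joined to O5. O5 links this part to C9, the imidate carbon. C9 carries a trifluoromethyl group and a double bond to N6, and N6 bears one hydrogen. N6 and C4 stand at the two ends of this chain, five bonds apart as drawn.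

Four further bonds change their order. C9-O5 rises to a double bond, and N6-C9 drops to a single bond. C3-C1 rises to a double bond, and C1-C4 drops to a single bond. The methyl group stays on C1 and the trifluoromethyl group stays on C9. The six reacting atoms are C1, C3, C4, O5, N6 and C9; at the saddle point they form a ring of six atoms, a chair.

The product, `[CH2:3]=[C:1](C)[CH2:4][NH:6][C:9](=[O:5])C(F)(F)F`, is again an open chain. New in it are the carbonyl group at C9, with O5 as its oxygen, and the link from N6 to C4, which leaves N6 bonded to C4, C9 and its one hydrogen. C3 is now the terminal methylene carbon of the double bond to C1.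

Barriers from the reactant at its lowest located minimum, in electronic energy, in the gas phase, on geometries optimised at B3LYP-D3(BJ)/def2-SVP. From B3LYP-D3(BJ)/def2-SVP to ωB97M-V/def2-TZVP this step's barrier goes from 32.8 kcal/mol to 37.2 kcal/mol: by +4.4 kcal/mol. The 85 steps of its class computed alike show +5.4 kcal/mol in the median for that change, eight of ten between +4.3 kcal/mol and +6.4 kcal/mol: this step lies inside that span. A next step of this class computed alike: its barrier at B3LYP-D3(BJ)/def2-SVP plus the class's median, give or take 1.1 kcal/mol, is what to expect at ωB97M-V/def2-TZVP: it held in eight of ten or more of these steps. For this step too the sum came within the allowance: 38.2 kcal/mol, 1.0 kcal/mol from its barrier at ωB97M-V/def2-TZVP; taken as it is, the barrier at B3LYP-D3(BJ)/def2-SVP misses that at ωB97M-V/def2-TZVP by 4.4 kcal/mol; this step is one of the 85 steps counted.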